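Look at the chain with me. On seeing it, the forecaster thought at once of two double bonds adding across each other inside one molecule. Here is the starting material, `[H]/[N:8]=[C:6](\N)N/[C:2](N)=[CH:1]/N`, and here is what it becomes, `N[C@:6]12N[C@@:2]1(N)[C@H:1](N)[NH:8]2`. You can read the bookkeeping off the drawings. C6-C2 forms and C1-N8 forms. The double bond C2-C1 drops to a single bond, and the double bond C6-N8 drops to a single bond too. How many atoms take part? Four, namely C6, C2, C1 and N8, and they close a ring of four atoms. C6 and C2 were already linked through a bridging nitrogen in the chain, so the new C6-C2 bond also closes a three-membered ring, fused to the four-membered one.

What would somebody who sees only these drawings say about the height of the climb? The forecaster reasoned that a four-center addition of two double bonds is electronically disfavored. It reasoned further that the small fused rings of the product should cost a great deal of energy, and that the delocalization of the amino groups into the two double bonds would be lost. The forecaster concluded that the step should be strongly uphill and that the barrier should be very large.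

And the two new bonds? The forecaster judged the C1-N8 contact to be the less natural pairing, and it reasoned that C6-C2 should develop first. It therefore expected C6-C2 to be somewhat the shorter of the two at the saddle point, with both contacts contracted but not yet at bonding distance. The forecaster argued that a product lying so high above the reactant should pull the transition state toward itself, so it expected a late transition state.

Now follow the calculation, one item at a time. Start with the carbon-carbon contact. The calculation gives a C6-C2 distance of 1.62 Å at the transition state, and the forecast of 1.95 Å for C6-C2 was 0.33 Å too long. For reference, the calculation gives a C6-C2 distance of 1.50 Å at the product end of the path.

Turn to the carbon-nitrogen contact. There the calculation gives a C1-N8 distance of 2.26 Å at the transition state, and the forecast of 2.05 Å for C1-N8 was 0.21 Å too short. The finished bond has a C1-N8 distance of 1.51 Å at the product end of the path.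

How far have the bonds come, counted by bond order? A word on the bookkeeping: charges are IAO charges and bond orders are Wiberg bond orders in the IAO basis, at B3LYP-D3(BJ)/def2-SVP. By this count C6-C2 stands at 75% of its change in bond order at the transition state, while C1-N8 stands at 32% of its change in bond order. The calculation also finds that on average the two forming bonds stand at 53% of their change in bond order. On the look of the saddle point: the blind forecast that the transition state would be late does not hold: the transition state is central.

You will want the motion through that point as well. The calculation gives a single imaginary frequency of 514i cm-1, and the path runs in one stage.

That leaves the energies, and you need the convention for them: energies are given in electronic energy at ωB97M-V/def2-TZVP//B3LYP-D3(BJ)/def2-SVP in the gas phase, unless something else is named, and a barrier is counted from the minimum at the reactant end of the path. How does the product end stand against the reactant end? The calculation gives a reaction energy in electronic energy between the minima at the two ends of the path at ωB97M-V/def2-TZVP//B3LYP-D3(BJ)/def2-SVP in the gas phase that comes to 30.7 kcal/mol. And how high is the climb to the saddle point? The calculation gives a barrier in electronic energy above the minimum at the reactant end of the path at ωB97M-V/def2-TZVP//B3LYP-D3(BJ)/def2-SVP in the gas phase that comes to 64.4 kcal/mol. On this height, the blind forecast of 58.0 kcal/mol for the barrier in electronic energy above the minimum at the reactant end of the path at ωB97M-V/def2-TZVP//B3LYP-D3(BJ)/def2-SVP in the gas phase was 6.4 kcal/mol too low.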